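Start with the bonds that change in `O=[C:5]1[CH:4]=[C:3](c2ccccc2)[C@H:1]1C1OCCO1>>O=[C:5]=[CH:4]/[C:3](c1ccccc1)=[CH:1]/C1OCCO1`: C5-C1 breaks, and no new bond forms anywhere. Is that the whole list? It is the whole list of breaks, yet three other bonds change their order. C5-C4 rises to a double bond. C3-C1 rises to a double bond. C4-C3 drops to a single bond.

Now read the reactant with me. You have a four-membered ring of C5, C4, C3 and C1. C5 is the carbonyl carbon, C4 carries one hydrogen and is joined to C3 by the ring double bond, C3 bears the phenyl group, and C1 bears one hydrogen and a five-membered ring with two oxygens, a dioxolane. C1 is also the stereocentre of the reactant.

What do you get when you cut the ring at C5-C1? You get an open chain: oxygen, C5, C4, C3, C1. Look at the product, `O=[C:5]=[CH:4]/[C:3](=[CH:1]/C1OCCO1)c1ccccc1`. C5 is now a ketene carbon, with double bonds to oxygen and to C4, while C3 and C1 are the two carbons of an alkene, and C1 is a stereocentre no longer.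

Where do the electrons go? Follow two pairs on the drawn structures: the pair of C5-C1 ends up between C3 and C1, and the pair of the ring double bond ends up between C5 and C4. Nothing leaves and nothing joins, so reactant and product are isomers.

So how high is the saddle point between these two structures?

No structure was relaxed in a solvent: each number there rests on single points at the gas-phase geometries and is set against the gas phase; energies are electronic, at B3LYP-D3(BJ)/def2-SVP, the barrier counted from the minimum at the reactant end of the path; 0.5 kcal/mol or less counts as about the same. In the calculation, the ring opening has a barrier of 26.6 kcal/mol in the gas phase. This path runs from the drawn ring of C5, C4, C3 and C1 to the open chain. In the conductor-like model acetonitrile raises the barrier by 1.3 kcal/mol and toluene raises it by 0.7 kcal/mol. In SMD acetonitrile raises the barrier by 1.8 kcal/mol and toluene raises it by 1.4 kcal/mol. The phenyl group on C3 and the dioxolane ring on C1 stay intact across the step. The two continuum models part most for toluene: SMD gives a barrier 0.7 kcal/mol higher than the conductor-like model. By charge is meant the IAO charge. The labelled atoms are the carbons C5, C4, C3 and C1 of the drawn reactant ring, and the bonds changing at them are C5-C1, which breaks, C5-C4 and C3-C1, which rise to double bonds, and C4-C3, which drops to a single bond. At the transition state the labelled atoms bear 0.19 e more charge, signs aside, than at the reactant end of the path. Take 100 steps computed alike whose labelled atoms bear over 0.10 e more charge, signs aside, at the transition state: acetonitrile in the conductor-like model lowers the barrier in 62 of them, leaves it about the same in 21 and raises it in 17; this step is among the 17 with the higher barrier; in SMD acetonitrile raises this step's barrier.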